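Start with the groups in the drawing, `C=C[N:9]=[N+:5]=[N-:2].CO[C:3]1=[CH:1]CCC1=O>>C=C[N:9]1[N:5]=[N:2][C@@:3]2(OC)C(=O)CC[C@@H:1]12`: a vinyl group sits on N9 at one end of the azide, and N2 at the other end carries no substituent. On the five-membered ring, C3 carries a methoxy group and is joined directly to the ring carbonyl carbon, while C1 carries one hydrogen and is joined to a ring methylene. Partner A is `C=C[N:9]=[N+:5]=[N-:2]`, which bears N2, N5 and N9, and partner B is `CO[C:3]1=[CH:1]CCC1=O`, which bears C1 and C3. As drawn, from left to right, this step is a 1,3-dipolar cycloaddition of an azide to an alkene.

Two bonds form, N9-C1 and N2-C3, and they close a new five-membered ring onto the old one. C1-C3 drops to a single bond, and so does N9-N5.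

What might one predict from these structures alone? The forecaster reasoned that the ring carbonyl made C1 the electrophilic end of the double bond. It reasoned that N9 was the nucleophilic end of the azide and N2 the electrophilic one. One would then expect N9 to pair with C1 and N2 with C3. The forecaster judged that the fully substituted C3 would keep N2 further away. The bond to C1 should therefore be the shorter one and the more advanced. The forecaster thought that the ring carbonyl would ease the barrier somewhat. It reasoned that building a quaternary centre at C3 would raise the barrier again, and it reasoned that losing the conjugation between methoxy group and carbonyl would do the same, though that last premise is mistaken: both groups sit on C3, so each is conjugated with the C1-C3 double bond but not with the other.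

Now to the transition state, where the reacting atoms form a ring of five atoms. The optimised structure has lengths of 2.02 Å for N9-C1 and 2.32 Å for N2-C3 at the transition state. The finished ring has an N9-C1 distance of 1.46 Å at the product end of the path and an N2-C3 distance of 1.49 Å. The blind forecast of 2.15 Å for N9-C1 at the transition state was 0.13 Å too long, which counts as a hit. The forecast of 2.35 Å for N2-C3 was 0.03 Å too long, which counts as a hit.

Distances alone give a rough view of progress, so bond orders come next. By bond order is meant the Wiberg bond order in the IAO basis, by charge the IAO charge, at B3LYP-D3(BJ)/def2-SVP. The bond order of N9-C1 at the transition state, 0.39, is larger than that of N2-C3, 0.26. N9-C1 has covered 41% of the way to its product bond order at the transition state, and N2-C3 has covered 28% of the way to its product bond order. On the relative progress of the two new bonds, the blind forecast that N9-C1 would be further along than N2-C3 at the transition state has the numbers leaning in its favour: they put N9-C1 ahead, though not by enough on every measure for a firm call. Alongside the new bonds stand C1-C3 with a bond order of 1.35 at the transition state and N9-N5 with a bond order of 1.35. On average the two forming bonds stand at 34% of their change in bond order, and the transition state is early. Along the path the bonds change in one stage.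

Which partner supplies electrons on the way up? Partner B has given up 0.08 e of charge at the transition state, and partner A has taken up 0.08 e of charge at the transition state. On the orbital side, the gap from the HOMO of partner A to the LUMO of partner B at B3LYP-D3(BJ)/def2-SVP, 5.3 eV, and the gap from the HOMO of partner B to the LUMO of partner A at B3LYP-D3(BJ)/def2-SVP, 5.2 eV, are about the same.

How high is the climb, then? Unless the sentence names something else, read every energy as enthalpy at ωB97M-V/def2-TZVP on geometries from B3LYP-D3(BJ)/def2-SVP in the gas phase and every barrier as measured from the separated molecules. The calculation arrives at a 22.2 kcal/mol barrier in enthalpy above the separated molecules at ωB97M-V/def2-TZVP//B3LYP-D3(BJ)/def2-SVP in the gas phase. The blind forecast of 19.5 kcal/mol for the barrier in enthalpy above the separated molecules at ωB97M-V/def2-TZVP//B3LYP-D3(BJ)/def2-SVP in the gas phase was 2.7 kcal/mol too low. The step closes with a reaction energy of -24.6 kcal/mol in enthalpy between the separate, relaxed molecules of the two sides at ωB97M-V/def2-TZVP//B3LYP-D3(BJ)/def2-SVP in the gas phase.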